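`[CH2:4]=[N+:6]=[N-:3].CC(C)(C)/[CH:1]=[CH:5]/[N+](=O)[O-]`

The two alkene carbons carry different groups: C1 bears a tert-butyl group and one hydrogen, C5 bears a nitro group and one hydrogen, and the two groups are drawn trans across the double bond C5-C1. The other partner, diazomethane, is a chain of three heavy atoms: the methylene carbon C4 with its two hydrogens, the central nitrogen N6 with a formal positive charge, and the terminal nitrogen N3 with a formal negative charge. Both partners are open chains, and neither has a ring as drawn. Written out with labels, the step is `[CH2:4]=[N+:6]=[N-:3].CC(C)(C)/[CH:1]=[CH:5]/[N+](=O)[O-]>>CC(C)(C)[C@@H:1]1[N:3]=[N:6][CH2:4][C@H:5]1[N+](=O)[O-]`.

Each end of the three-atom chain finds one alkene carbon. C4 is joined to C5, the carbon with the nitro group, and N3 is joined to C1, the carbon with the tert-butyl group. So two bonds form, C4-C5 and N3-C1. The alkene bond C5-C1 drops to a single bond, and C4-N6 drops to a single bond as well. N6 and N3 stand joined by a double bond on both sides of the arrow, and the product draws neither of them with a formal charge. The nitro nitrogen and its oxygens keep their drawn charges, and every hydrogen stays on its carbon. The product is a ring of five atoms, running C1, N3, N6, C4, C5 and back to C1. C1 and C5 are neighbours in this ring, and each now holds four different substituents, so the product has two stereocentres as drawn. C4 stands between N6 and C5. The step has a single saddle point, where the reacting atoms form a ring of five atoms. How high does this saddle point stand?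

Energies are electronic, at B3LYP-D3(BJ)/def2-SVP; the barrier is counted from the complex of the two partners; each number in a solvent rests on single points at the gas-phase geometries and is set against the gas phase; 0.5 kcal/mol or less counts as about the same. For this saddle point the calculation gives a barrier of 16.3 kcal/mol in the gas phase. In acetonitrile the conductor-like model lowers the barrier by 1.6 kcal/mol and SMD lowers it by 1.7 kcal/mol. In toluene the conductor-like model lowers the barrier by 0.8 kcal/mol and SMD lowers it by 0.8 kcal/mol. Of the two solvents in the conductor-like model, acetonitrile gives the lower barrier, by 0.8 kcal/mol. Charges are IAO charges. The labelled atoms are the carbons C1, C5 and C4 and the nitrogens N3 and N6 as drawn: C4-C5 and N3-C1 form, C4-N6 and C5-C1 drop to single bonds, and N6-N3 stands double on both sides of the arrow. Signs aside, the labelled atoms bear 0.25 e less charge at the transition state than at the reactant end of the path. In every 100 steps computed alike whose labelled atoms bear over 0.10 e less charge, signs aside, at the transition state, acetonitrile in the conductor-like model lowers the barrier in 31, raises it in 33 and leaves it about the same in 36: this step belongs to the 31 with the lower barrier; in SMD acetonitrile lowers this step's barrier.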